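Which bonds have to be made and which broken in `FC(F)(F)[C:6]#[N+:5][S-:3].C[C:7](C)=[N:4]C(F)(F)F>>C[C:7]1(C)[C:6](C(F)(F)F)=[N:5][S:3][N:4]1C(F)(F)F`, and what can I carry from this step to a further one of its kind?

Two bonds have to be made, C6-C7 and S3-N4. The step drawn here, read from left to right, is a 1,3-dipolar cycloaddition of a nitrile sulfide to an imine. This way round is one of two ways in which these two partners could add; calculation alone does not settle which way such partners take in an experiment.

Take the left side one molecule at a time. The nitrile sulfide is `FC(F)(F)[C:6]#[N+:5][S-:3]`, an open chain in which C6 is triple-bonded to N5 and N5 is singly bonded to S3. N5 bears a formal positive charge and S3 a formal negative charge, and S3 has N5 as its sole neighbour. C6 carries a trifluoromethyl group. The imine is `C[C:7](C)=[N:4]C(F)(F)F`, also open-chain. Its C7 carries two methyl groups and is double-bonded to N4, and N4 carries a trifluoromethyl group.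

The right side is a single neutral molecule, `C[C:7]1(C)[C:6](C(F)(F)F)=[N:5][S:3][N:4]1C(F)(F)F`, built on a five-membered ring. Going round that ring, one meets C6, N5, S3, N4 and C7. The new bond C6-C7 joins the carbon that bears the trifluoromethyl group to the carbon that bears the two methyl groups. The new bond S3-N4 gives sulfur a second neighbour and gives N4 its third. Neither partner loses an atom, and what goes is bond multiplicity: C6-N5 drops to a double bond, and C7-N4 drops to a single bond. The formal charges on N5 and S3 are gone on this side.

Both levels are run on one set of geometries, from B3LYP-D3(BJ)/def2-SVP; the comparison is of electronic energies in the gas phase; each reaction energy is taken between the separate, relaxed molecules of the two sides. This step's reaction energy is -33.5 kcal/mol at B3LYP-D3(BJ)/def2-SVP and -42.8 kcal/mol at ωB97M-V/def2-TZVP, a shift of -9.3 kcal/mol. Within the class, over 69 counted steps, the shift has a median of -5.4 kcal/mol, eight of ten from -6.8 kcal/mol to -4.4 kcal/mol; this step, not one of those counted, lies under that span. With a further step of this class in hand, the estimate of the reaction energy at ωB97M-V/def2-TZVP is the value at B3LYP-D3(BJ)/def2-SVP less 5.4 kcal/mol, allowing 1.4 kcal/mol, that span's farthest reach from its median; that margin is on the change of level alone. This step by the rule: -33.5 kcal/mol less 5.4 kcal/mol comes to -38.9 kcal/mol; the calculation at ωB97M-V/def2-TZVP has -42.8 kcal/mol, 3.9 kcal/mol away, outside the margin.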